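The bonds to be made and broken are read from the labels of `C=[C:8]([N:2]=[C:6]=O)[NH:5]N>>C=[C:8]=[N:2][C:6](=O)[NH:5]N`. In this step a carbon-nitrogen bond forms, a carbon-nitrogen bond breaks, a carbon-nitrogen single bond becomes a double bond and a carbon-nitrogen double bond becomes a single bond; the steps of its class, steps that start from one molecule, taken from a public data set and computed anew, all share this pattern of bonds between the same elements. The class takes in which changing bonds share an atom and leaves out all else in a structure; in size the members go up to 10 non-hydrogen atoms. N5-C6 forms and N5-C8 breaks. The reactant is an open-chain molecule built around C8, which carries three groups: a methylene carbon joined by a double bond, the isocyanate nitrogen N2, and N5. N2 is double-bonded to C6, and C6 is double-bonded to an oxygen. N5 bears one hydrogen and a terminal amino group. C8 and C6 are both neighbours of N2, so N5 changes its carbon partner across N2. N2-C6 drops to a single bond and C8-N2 rises to a double bond. At the saddle point the reacting atoms N5, C6, N2 and C8 form a ring of four atoms. In the product C8 bears two double bonds, one to the methylene carbon and one to N2, and C6 is a carbonyl carbon bearing N2 and N5. In this class one molecule passes through the saddle point; level, geometries and harmonic frequencies: B3LYP-D3(BJ)/def2-SVP, gas phase; both barriers count from the minimum at the reactant end of the path. A barrier with zero-point energy is the electronic barrier plus the change in the energy that vibrations retain at absolute zero. This step's barrier: 45.2 kcal/mol in electronic energy, 43.7 kcal/mol with zero-point energy; the correction is -1.5 kcal/mol. Four in five of 99 counted steps of the class show a correction from -2.5 kcal/mol to -0.8 kcal/mol, median -1.6 kcal/mol; this step's correction lies inside that range. For a further step of the class: its electronic barrier less 1.6 kcal/mol, margin 0.9 kcal/mol: enough in at least four of five counted steps. Checked on this step itself: 43.6 kcal/mol from the rule, 43.7 kcal/mol from the calculation, a distance of 0.1 kcal/mol, inside the margin.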